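`Fc1ccc([C@@H:4]2[CH2:6][CH:2]=[N:3]2)cc1>>Fc1ccc(/[CH:4]=[N:3]/[CH:2]=[CH2:6])cc1`

`CC(C)O[C@@H:4]1[CH2:6][CH:2]=[N:3]1>>CC(C)O/[CH:4]=[N:3]/[CH:2]=[CH2:6]`

The two reactions shown share their class: either one, taken from left to right as drawn, is a four-electron ring opening of a 1-azetine.

Both members have the same four reacting atoms: C4, C6, C2 and N3. On the left-hand side of each reaction these atoms form a four-membered ring. C4 carries one hydrogen and the varied group, C6 is a methylene carbon, C2 carries one hydrogen, and N3 is the ring nitrogen, double-bonded to C2 and singly bonded to C4. On the right-hand side stands an open chain with the sequence C4, N3, C2, C6. C6-C4 breaks, and no ring of these atoms remains. N3-C4 rises to a double bond, C6-C2 rises to a double bond, and C2-N3 drops to a single bond. One group differs between the members. The 4-fluorophenyl member has a 4-fluorophenyl ring joined to C4 through a ring carbon; the isopropoxy member has an isopropoxy group joined to C4 through its oxygen. On both sides of both reactions the group sits directly on C4, an atom whose bonds change. On the left-hand side C4 is the ring atom bonded to C6 and N3; on the right-hand side it is the chain end double-bonded to N3.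

Only the level changes; the reaction energies stay electronic and in the gas phase; two reaction energies within 1.0 kcal/mol of each other are too close to call; otherwise the more negative one is named as the lower; either member's reaction energy is a difference between the reactant and the product, each at its lowest located minimum: right-hand side less left-hand side; the structures of reactants and products were optimised once, at B3LYP-D3(BJ)/def2-SVP, and both levels use them.

At B3LYP/def2-SVP, -17.4 kcal/mol is computed as the reaction energy of the 4-fluorophenyl member, -21.3 kcal/mol as that of the isopropoxy member; the difference comes to 3.9 kcal/mol, and the lower value belongs to the isopropoxy member.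

The reaction energies at B3LYP-D3(BJ)/def2-SVP are -16.2 kcal/mol (the 4-fluorophenyl member) and -21.0 kcal/mol (the isopropoxy member): a difference of 4.8 kcal/mol, and the isopropoxy member lies lower.

The difference, the isopropoxy member's reaction energy less the 4-fluorophenyl member's, is itself a reaction energy: that of a formal exchange, the isopropoxy member's reaction run forwards and the 4-fluorophenyl member's run backwards.

Putting B3LYP-D3(BJ)/def2-SVP in place of B3LYP/def2-SVP shifts the 4-fluorophenyl member's reaction energy by +1.2 kcal/mol and the isopropoxy member's by +0.3 kcal/mol; with its sign, the difference is -3.9 kcal/mol before and -4.8 kcal/mol after the change, 0.9 kcal/mol apart.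

Within the class (399 counted pairs from 336 reactions), signs aside, the median is 1.0 kcal/mol for a reaction energy's shift and 0.3 kcal/mol for a difference's change, and 0.7 kcal/mol bounds the change in eight pairs out of ten; of 312 pairs with a lower member at B3LYP/def2-SVP, that member is still the lower at B3LYP-D3(BJ)/def2-SVP in 297, the other one in 1, and the call is too close in 14; that count includes this pair.

If the pair is a new one of this class, the difference at B3LYP/def2-SVP serves as the estimate at B3LYP-D3(BJ)/def2-SVP, to within 0.7 kcal/mol eight times out of ten; the ranking is kept in 297 of 312 ranked pairs; the 0.3 kcal/mol of a difference compares with 1.0 kcal/mol for a reaction energy on its own: at least double; the accuracy of either level is not what these counts test.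

Carried over unchanged, this pair's difference would be off by 0.9 kcal/mol, outside the 0.7 kcal/mol allowed; at B3LYP/def2-SVP as at B3LYP-D3(BJ)/def2-SVP, the lower reaction energy belongs to the isopropoxy member.

How often such an estimate holds was counted on some computed cases of the class; for further cases it may hold less often.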